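Which bonds have to be made and broken on the way through `C[N+:1]([C-:8](c1ccc(Cl)cc1)[CH:6]=[CH2:9])=[CH2:5]>>C[N:1]1[C:8](c2ccc(Cl)cc2)=[CH:6][CH2:9][CH2:5]1`?

As drawn, from left to right, this step is a 1,5-electrocyclisation of a C-vinyl azomethine ylide.

C5-C9 is the one bond to be made. It joins two methylene carbons. No atom parts from a bonded neighbour, so nothing has to be broken outright; what gives way is double-bond character. N1-C5 drops to a single bond, and C6-C9 drops to a single bond as well. C8-C6 rises to a double bond.

The reactant, `[CH2:9]=[CH:6][C-:8](c1ccc(Cl)cc1)[N+:1](=[CH2:5])C`, is a single open-chain molecule. Its chain runs from C5 through N1, C8 and C6 to C9. It carries two formal charges, a plus on N1 and a minus on C8. N1 holds a methyl group, and C8 holds a chlorophenyl group with its chlorine para to the point of attachment. C6 carries one hydrogen, while C5 and C9 carry two each.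

The product, `C[N:1]1[CH2:5][CH2:9][CH:6]=[C:8]1c1ccc(Cl)cc1`, is a single neutral molecule. It contains a five-membered ring of one nitrogen and four carbons. In this molecule N1 is a ring atom with no formal charge, and C8 is a neutral alkene carbon.

In this class one molecule becomes another; both reaction energies are differences between the reactant and the product, each at its lowest located minimum, product side less reactant side; energies, geometries and harmonic frequencies alike come from B3LYP-D3(BJ)/def2-SVP, gas phase.

In electronic energy the reaction energy is -38.5 kcal/mol, with zero-point energy -36.3 kcal/mol: this step's correction comes to +2.2 kcal/mol.

The correction is a change in zero-point energy, the energy that every vibration keeps even at absolute zero: no molecule is gained or lost here, so the correction reflects stiffer or softer vibrations, not more or fewer of them.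

Whatever the class, over 14,077 computed steps in which one molecule becomes another, the largest with 26 non-hydrogen atoms, around a median of 0.0 kcal/mol, four in five of the corrections lie from -0.9 kcal/mol to +1.8 kcal/mol; a step of an unknown class can go by its electronic reaction energy alone, give or take 1.8 kcal/mol.

In this one class 124 steps are counted: median correction +2.1 kcal/mol, four fifths of them between +1.8 kcal/mol and +2.5 kcal/mol; the step told here stands inside that range.

On a further step of the class the estimate of the reaction energy with zero-point energy is its electronic reaction energy plus 2.1 kcal/mol, give or take 0.4 kcal/mol (how far that range reaches from its median); both margins are on the correction between the two kinds of energy, neither on the level's own error.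

On this step the coarser rule adds nothing: -38.5 kcal/mol against -36.3 kcal/mol computed, 2.2 kcal/mol apart, outside the coarser rule's margin of 1.8 kcal/mol.

By the class's rule the estimate is -38.5 kcal/mol plus 2.1 kcal/mol, or -36.4 kcal/mol: a gap of 0.1 kcal/mol to the computed -36.3 kcal/mol, inside that rule's margin of 0.4 kcal/mol; the nearer estimate is the class's.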